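Same two starting structures, two ways of joining them. On one side is `CC(C)/[CH:8]=[S+:5]/[O-:3]`: a chain of three atoms, C8, S5 and O3, with an isopropyl group on C8, a double bond drawn between C8 and S5, a positive formal charge on S5 and a negative one on O3. On the other side is `CC[C:4]#[C:2]C`: a triple bond between C2 and C4, with a methyl group on C2 and an ethyl group on C4. The chain ends are C8 and O3, the triple bond has two different ends, and there are two ways to pair them off.

Path 1 is drawn as `CC(C)/[CH:8]=[S+:5]/[O-:3].CC[C:4]#[C:2]C>>CC[C:4]1=[C:2](C)[C@@H:8](C(C)C)[S:5][O:3]1`. Here C8-C2 forms and O3-C4 forms, giving `CC[C:4]1=[C:2](C)[C@@H:8](C(C)C)[S:5][O:3]1`. In that five-membered ring the ethyl-bearing carbon C4 is bonded to O3, and the methyl-bearing carbon C2 is bonded to C8.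

Path 2 is drawn as `CC(C)/[CH:8]=[S+:5]/[O-:3].CC[C:4]#[C:2]C>>CC[C:4]1=[C:2](C)[O:3][S:5][C@H:8]1C(C)C`. Here C8-C4 forms and O3-C2 forms, giving `CC[C:4]1=[C:2](C)[O:3][S:5][C@H:8]1C(C)C`. This ring has the same five atoms, connected the other way round: C4 with its ethyl group is bonded to C8, and C2 with its methyl group is bonded to O3.

Common to both: C8-S5 drops to a single bond, C2 and C4 are joined by a double bond in the ring as drawn, and the formal charges on S5 and O3 are gone from both products. The isopropyl group stays on C8 throughout. The pairing is the whole difference in the drawings, apart from the opposite hands drawn at C8, which are arbitrary: each path gives both mirror images of its product.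

Open questions for these notes. How long are the two forming bonds at each transition state? How far along is each path by then? How high is each barrier? Does either path stand clear of the other?

Take path 1. The reacting atoms C8, C2, C4, O3 and S5 form a ring of five atoms, and the optimised structure has C8-C2 at 2.24 Å and O3-C4 at 2.19 Å at the transition state of path 1. Turning to the other pairing, C8, C4, C2, O3 and S5 likewise form a ring of five atoms, with C8-C4 at 2.22 Å and O3-C2 at 2.21 Å at the transition state of path 2.

Now for how far the bonds have come. One definition to keep in mind: the bond orders are of Wiberg's kind, in the IAO basis, at B3LYP-D3(BJ)/def2-SVP. As for position along the path, the transition state is early in both paths.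

Next, the energies, with one convention for all of them: unless something else is named, an energy here is an electronic energy at ωB97M-V/def2-TZVP on geometries from B3LYP-D3(BJ)/def2-SVP in the gas phase, and a barrier is counted from the separated molecules. How high are the two saddle points? In the calculation, the barrier in electronic energy above the separated molecules at ωB97M-V/def2-TZVP//B3LYP-D3(BJ)/def2-SVP in the gas phase on path 1, 23.0 kcal/mol, and that on path 2, 22.5 kcal/mol, are about the same. Written as a gap, the barrier in electronic energy above the separated molecules at ωB97M-V/def2-TZVP//B3LYP-D3(BJ)/def2-SVP in the gas phase of path 2 and that of path 1 lie 0.5 kcal/mol apart, which counts as about the same. For the verdict, path 2 and path 1 lie too close to name a winner.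

What about the far end of each path, where the two rings differ only in their connections? The computed result is that the reaction energy in electronic energy between the separate, relaxed molecules of the two sides at ωB97M-V/def2-TZVP//B3LYP-D3(BJ)/def2-SVP in the gas phase on path 1, -52.3 kcal/mol, and that on path 2, -52.3 kcal/mol, are about the same.

Back to the transition states, and to what separates them in structure. On path 1, C8 meets the carbon with the methyl group and O3 meets the carbon with the ethyl group; on path 2 those partners are swapped. As for progress at the saddle points, the two paths are about the same in the mean share of their change in bond order that the two forming bonds have made and the synchronicity, all at the transition state.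

One last pair of barriers belongs in these notes, for comparing with the pair above: the barrier in electronic energy above the separated molecules at B3LYP-D3(BJ)/def2-SVP in the gas phase on path 1, 12.5 kcal/mol, and that on path 2, 12.1 kcal/mol, are about the same.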